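What stands on the paper before any number? The reaction as drawn for the difluoromethyl member is `Br[C:4]([CH:5]=[CH2:3])=[CH2:1].FC(F)[CH:2]=[O:6]>>FC(F)[C@@H:2]1[CH2:3][CH:5]=[C:4](Br)[CH2:1][O:6]1`, and the acetoxymethyl member replaces the aldehyde with `CC(=O)OC[CH:2]=[O:6]`. The diene `[CH2:3]=[CH:5][C:4](=[CH2:1])Br` is common to both and carries bromine on C4. Two bonds form, C3-C2 and C1-O6, and a six-membered ring closes with oxygen in it. C2-O6, C4-C1 and C3-C5 each drop to a single bond, while C5-C4 rises to a double bond. The one change sits on C2, an atom that gains a new bond: a difluoromethyl group in one member, an acetoxymethyl group in the other. In both groups a carbon is joined to C2, and that carbon bears two fluorines in one case and the ester oxygen in the other.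

What should a change at that position do? The forecaster reasoned that the diene would supply the electrons. It argued that anything pulling electron density from C2 and O6 would make the carbonyl a better acceptor. It judged that two fluorines should pull much harder than one ester oxygen on the same carbon. The forecaster expected the difluoromethyl member to have the lower barrier, and it guessed a size for the gap.

Unless something else is named, barriers are counted from the separated molecules and given in electronic energy, in the gas phase, at ωB97M-V/def2-TZVP//B3LYP-D3(BJ)/def2-SVP. The members are compared by their exo transition states, and the endo ones are left out. The blind forecast that the difluoromethyl member would have the lower barrier holds: the barrier in electronic energy above the separated molecules at ωB97M-V/def2-TZVP//B3LYP-D3(BJ)/def2-SVP in the gas phase for the difluoromethyl member, 21.3 kcal/mol, is lower than that for the acetoxymethyl member, 26.1 kcal/mol. How wide is the separation? The barrier in electronic energy above the separated molecules at ωB97M-V/def2-TZVP//B3LYP-D3(BJ)/def2-SVP in the gas phase of the difluoromethyl member lies 4.8 kcal/mol below that of the acetoxymethyl member. The blind forecast of 2.5 kcal/mol for the gap by which the difluoromethyl member would lie below the other, both barriers taken in electronic energy above the separated molecules at ωB97M-V/def2-TZVP//B3LYP-D3(BJ)/def2-SVP in the gas phase, came out 2.3 kcal/mol too small.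

An energy gap alone leaves the structures unexamined. Ahead of the transition states, one convention: by bond order is meant the Wiberg bond order in the IAO basis, by charge the IAO charge, at B3LYP-D3(BJ)/def2-SVP. Does the change reach the bonds being made? The bond to ask about now is C3-C2, the one that ends on C2. C3-C2 at the transition state of the acetoxymethyl member, 2.05 Å, is shorter than that bond at the transition state of the difluoromethyl member, 2.09 Å. Then comes C1-O6, the bond that ends on the carbonyl oxygen. The calculation has C1-O6 measuring 2.02 Å at the transition state of the acetoxymethyl member and C1-O6 measuring 2.05 Å at the transition state of the difluoromethyl member. Where does each saddle point stand on its path? The transition state of the acetoxymethyl member is central, and the transition state of the difluoromethyl member is early. And the four reacting atoms? The two members are about the same in the charge on C3, the charge on C1, the charge on C2 and the charge on O6, all at the transition state.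

Where does each step end? The reaction energy in electronic energy between the separate, relaxed molecules of the two sides at ωB97M-V/def2-TZVP//B3LYP-D3(BJ)/def2-SVP in the gas phase for the acetoxymethyl member, -28.9 kcal/mol, is higher than that for the difluoromethyl member, -34.6 kcal/mol.

One check remains: how much of this hangs on the level? The barrier in electronic energy above the separated molecules at B3LYP-D3(BJ)/def2-SVP in the gas phase for the acetoxymethyl member, 19.0 kcal/mol, is higher than that for the difluoromethyl member, 14.4 kcal/mol.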